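`N#C[C@H:9]1[C:2](=O)[CH:3]=[C:1]1Oc1ccccc1`

The bonds to be made and broken connect the labelled atoms C1, C2, C3 and C9 in `N#C[C@H:9]1[C:2](=O)[CH:3]=[C:1]1Oc1ccccc1>>N#C/[CH:9]=[C:1](\Oc1ccccc1)[CH:3]=[C:2]=O`. As drawn, from left to right, this step is an electrocyclic ring opening of a cyclobutenone to a vinylketene. The reactant, `N#C[C@H:9]1[C:2](=O)[CH:3]=[C:1]1Oc1ccccc1`, is a four-membered carbon ring bearing a ketone, a ring double bond, a phenoxy group and a cyano group. Its ketone carbon is C2, the ring double bond joins C3 to C1, and the phenoxy oxygen stands on C1. The cyano group and one hydrogen stand on C9, the single stereocentre of the drawing. C2-C9 breaks, and this opens the ring between the ketone carbon and the carbon that bears the cyano group. C2-C3 rises to a double bond, and C2 ends up doubly bonded to both C3 and its oxygen, which makes up the cumulated unit of the ketene. C1-C9 rises to a double bond, and C3-C1 drops to a single bond. The product, `N#C/[CH:9]=[C:1](/[CH:3]=[C:2]=O)Oc1ccccc1`, is an open chain with the ketene unit at one end and the cyano group at the other. C9 is now an alkene carbon and no longer a stereocentre. Across C1-C9 the drawing places the cyano group on the same side as the phenoxy group. The two sides are isomers, with one molecule on each. Each reaction energy is the difference between the minima at the two ends of the path: what the product side has, less what the reactant side has; energies, geometries and harmonic frequencies alike come from B3LYP-D3(BJ)/def2-SVP, gas phase; the class is one in which one molecule becomes another. The electronic reaction energy of this step, -4.5 kcal/mol, becomes -5.6 kcal/mol with zero-point energy: the correction amounts to -1.1 kcal/mol. Every vibration keeps some energy even at absolute zero, its zero-point energy; no molecule is gained or lost here, so the correction reflects stiffer or softer vibrations, not more or fewer of them. Whatever the class, over 550 computed steps in which one molecule becomes another, the largest with 23 non-hydrogen atoms, around a median of +0.3 kcal/mol, four in five of the corrections lie from -1.0 kcal/mol to +2.1 kcal/mol; where no class is known, nothing is added to the electronic reaction energy; keep a margin of 1.8 kcal/mol. In this one class 127 steps are counted: median correction -0.9 kcal/mol, four fifths of them between -1.3 kcal/mol and -0.5 kcal/mol; this step lies inside that range. The finer rule puts the reaction energy with zero-point energy of a further step of the class at its electronic reaction energy less 0.9 kcal/mol, margin 0.4 kcal/mol, that range's farthest reach from its median; it is the correction's spread that the margin measures: how accurate the reaction energy is at this level is another matter. Here the rule by the count of molecules leaves -4.5 kcal/mol as it stands, and the calculation gives -5.6 kcal/mol: a gap of 1.1 kcal/mol, inside that rule's margin of 1.8 kcal/mol. Worked with the class's median, -4.5 kcal/mol less 0.9 kcal/mol comes to -5.4 kcal/mol, 0.2 kcal/mol from the computed -5.6 kcal/mol, inside the class's margin of 0.4 kcal/mol; the nearer estimate is the class's.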